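Which way round does the five-membered ring close when these two molecules meet?

Let us begin with the drawings, before any energy. In `C/[N+:3]([CH2-:7])=[CH:2]/c1ccc(F)cc1` the nitrogen N3 carries a methyl group and a formal positive charge, and it stands between the two carbons that will react. C2 holds one hydrogen and the fluorophenyl ring, and a double bond joins it to N3. C7 is a methylene end with a formal negative charge and no group of its own. In `CS[C:8]#[CH:6]` a triple bond links C8, which carries the methylthio group, to C6, which carries a hydrogen. Each molecule therefore brings one reacting carbon with a group on it and one without.

That gives a fork, with two pairings open. The substituted carbon at unsubstituted carbon path is drawn as `C/[N+:3]([CH2-:7])=[CH:2]/c1ccc(F)cc1.CS[C:8]#[CH:6]>>CS[C:8]1=[CH:6][C@@H:2](c2ccc(F)cc2)[N:3](C)[CH2:7]1`. Here C2-C6 forms and C7-C8 forms, which joins the sulfur-bearing carbon to the methylene end and leads to `CSC1=C[C@@H](c2ccc(F)cc2)N(C)C1`. The substituted carbon at substituted carbon path is drawn as `C/[N+:3]([CH2-:7])=[CH:2]/c1ccc(F)cc1.CS[C:8]#[CH:6]>>CS[C:8]1=[CH:6][CH2:7][N:3](C)[C@@H:2]1c1ccc(F)cc1`. Here C2-C8 forms and C7-C6 forms, which joins the sulfur-bearing carbon to the carbon with the fluorophenyl ring and leads to `CS[C:8]1=[CH:6][CH2:7][N:3](C)[C@@H:2]1c1ccc(F)cc1`. Both paths make two new bonds. In both products C2-N3 has dropped to a single bond, and the link between C6 and C8 is a double bond. At each transition state the reacting atoms form a ring of five atoms.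

Two questions are open now. Does one pairing have the lower barrier? And do the transition states differ, even if the barriers do not?

Take the energies next, and note the convention: barriers are counted from the separated molecules; unless something else is named they are given in electronic energy, in the gas phase, at ωB97M-V/def2-TZVP//B3LYP-D3(BJ)/def2-SVP. Both paths set out from the same two molecules, and the barrier in electronic energy above the separated molecules at ωB97M-V/def2-TZVP//B3LYP-D3(BJ)/def2-SVP in the gas phase on the substituted carbon at unsubstituted carbon path, -1.6 kcal/mol, and that on the substituted carbon at substituted carbon path, -1.5 kcal/mol, are about the same. Put as a single gap, the barrier in electronic energy above the separated molecules at ωB97M-V/def2-TZVP//B3LYP-D3(BJ)/def2-SVP in the gas phase of the substituted carbon at substituted carbon path and that of the substituted carbon at unsubstituted carbon path lie 0.1 kcal/mol apart, which counts as about the same. On the question you asked, the substituted carbon at unsubstituted carbon path and the substituted carbon at substituted carbon path lie too close to name a winner.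

Now look inside the two transition states, where two terms need fixing: by bond order is meant the Wiberg bond order in the IAO basis, by charge the IAO charge, at B3LYP-D3(BJ)/def2-SVP. Where on each path does the transition state stand? In the calculation, the transition state is early in both paths. What do the two paths share at that point? Here the two paths are about the same in the mean share of their change in bond order that the two forming bonds have made, the charge on C2 and the charge on C7, all at the transition state.

The difference lies in how evenly the two new bonds are shared out. For that question, the synchronicity at the transition state of the substituted carbon at substituted carbon path, 0.75, is smaller than that at the transition state of the substituted carbon at unsubstituted carbon path, 0.96. Which new bond has come further on the substituted carbon at unsubstituted carbon path? The optimised structure answers plainly: C2-C6 and C7-C8 are about equally far along at the transition state of the substituted carbon at unsubstituted carbon path.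

What about the two alkyne carbons? The calculation places -0.28 e on C6 at the transition state of the substituted carbon at unsubstituted carbon path and -0.24 e on C8. The substituted carbon at substituted carbon path shows -0.27 e on C6 at the transition state of the substituted carbon at substituted carbon path and -0.25 e on C8.

And the two products? Counting from the same molecules, the reaction energy in electronic energy between the separate, relaxed molecules of the two sides at ωB97M-V/def2-TZVP//B3LYP-D3(BJ)/def2-SVP in the gas phase on the substituted carbon at unsubstituted carbon path, -88.6 kcal/mol, and that on the substituted carbon at substituted carbon path, -88.8 kcal/mol, are about the same.

There is a second pair of barriers to set beside the first, and the barrier in electronic energy above the separated molecules at B3LYP-D3(BJ)/def2-SVP in the gas phase on the substituted carbon at unsubstituted carbon path, -3.5 kcal/mol, and that on the substituted carbon at substituted carbon path, -4.2 kcal/mol, are about the same.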